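What could the forecaster see? The structures, the bonds that change, the level and the medium. What stayed hidden from it? Every number of the calculation. I start where it started, with the step as drawn: `O=[C:5]([CH:4]=[N+:7]=[N-:9])[CH2:6]Cc1ccc(Cl)cc1>>[N:9]#[N:7].O=[C:5]=[CH:4][CH2:6]Cc1ccc(Cl)cc1`.

As drawn, from left to right, this step is a Wolff rearrangement.

I read the drawing. C4 carries N7, and N9 stands at the end of that chain. C5 is the carbonyl carbon, joined to C4 and to C6. C4-N7 breaks. C6-C5 breaks. C6-C4 forms. C5-C4 rises to a double bond. N7-N9 rises to a triple bond, and N7 and N9 leave as dinitrogen. The chlorinated ring stays out of the bonds that change.

Now the forecaster's line of thought. The forecaster reasoned that the loss of nitrogen and the shift of C6 were coupled. It judged a primary alkyl carbon to be a moderate migrator. The forecaster expected the diazo group to need stretching before the carbon-carbon shift could take over. It expected a barrier typical of a thermal concerted alkyl shift. The forecaster reasoned that the nitrogen must be largely detached before the alkyl group committed to migration. C6 should bridge C5 and C4, with C6-C4 still long. Nitrogen loss should be well advanced. The migration should be only partly developed. The forecaster concluded that the transition state would be central overall.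

I turn to the calculation. Its saddle point has a single imaginary frequency of 272i cm-1.

The bond to nitrogen comes next. The path opens with C4-N7 at 1.31 Å at the reactant end of the path. The saddle point has C4-N7 at 2.20 Å at the transition state. The forecast of 1.95 Å for C4-N7 came out 0.25 Å too short.

Now the new carbon-carbon bond. The optimised saddle point holds C6-C4 at 2.22 Å. The forecast of 2.05 Å for C6-C4 came out 0.17 Å too short. The far end of the path has C6-C4 at 1.52 Å at the product end of the path.

What about the bond that C6 leaves? The path opens with C6-C5 at 1.53 Å at the reactant end of the path, and the saddle point has C6-C5 at 1.59 Å at the transition state. C6-C4 at the transition state, 2.22 Å, is longer than C6-C5, 1.59 Å.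

Which motion carries the imaginary mode? Of the stretching of the three forming and breaking bonds in the imaginary mode, C4-N7 makes up 73%. Of the stretching of the three forming and breaking bonds in the imaginary mode, C6-C4 makes up 24%. Of the stretching of the three forming and breaking bonds in the imaginary mode, C6-C5 makes up 4%.

I need a scale for how far each bond has come. Bond orders are Wiberg bond orders in the IAO basis and charges are IAO charges, at B3LYP-D3(BJ)/def2-SVP. At the saddle point I read a bond order of 0.21 for C4-N7 at the transition state, a bond order of 0.18 for C6-C4 and a bond order of 0.81 for C6-C5. The other two bonds on my list come in as a bond order of 1.37 for C5-C4 and a bond order of 2.96 for N7-N9.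

I convert those into progress. C4-N7 has made 84% of its change in bond order. C6-C4 has made 17% of its change in bond order. C6-C5 has made 17% of its change in bond order. On average the three forming and breaking bonds stand at 40% of their change in bond order.

What does the whole path look like? Along the path the bonds change in one stage. Along the path C4-N7 changes before C6-C4, and along the path C4-N7 changes before C6-C5. The blind forecast that the transition state would be central does not hold: this is an early transition state.

Last, the height of the climb. Unless something else is named, an energy here is an electronic energy at ωB97M-V/def2-TZVP on geometries from B3LYP-D3(BJ)/def2-SVP in the gas phase, and a barrier is counted from the minimum at the reactant end of the path. The balance of the step comes to a reaction energy of -31.9 kcal/mol in electronic energy between the minima at the two ends of the path at ωB97M-V/def2-TZVP//B3LYP-D3(BJ)/def2-SVP in the gas phase. On the geometries optimised at B3LYP-D3(BJ)/def2-SVP, the saddle point's and those of the minima on both sides, the barrier in electronic energy above the minimum at the reactant end of the path in the gas phase comes to 43.4 kcal/mol at B3LYP-D3(BJ)/def2-SVP, 35.8 kcal/mol at M06-2X/6-311+G(d,p), 39.9 kcal/mol at M06-2X/6-31G(d), 44.1 kcal/mol at ωB97X-D/def2-SVP and 32.9 kcal/mol at ωB97M-V/def2-TZVP. The blind forecast of 30.0 kcal/mol for the barrier in electronic energy above the minimum at the reactant end of the path at ωB97M-V/def2-TZVP//B3LYP-D3(BJ)/def2-SVP in the gas phase came out 2.9 kcal/mol too low.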